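The bonds to make and break can be read off the drawing: `C[C:6]1=[C:2](C)N[C@@H:9](C)[C:7]1=O>>C[C:6](=[C:7]=O)[C@@:2]1(C)N[C@H:9]1C`. A class here gathers steps in which the same bonds change; in this step a carbon-carbon bond forms, a carbon-carbon bond breaks, a carbon-carbon single bond becomes a double bond and a carbon-carbon double bond becomes a single bond; its fellow members are steps that start from one molecule, from two public data sets, recomputed here. In the steps of one class the same bonds change and the same ones share an atom; the members have at most 10 non-hydrogen atoms.

C9-C2 has to be made and C9-C7 has to be broken. The starting molecule is a five-membered ring with one nitrogen, and its members run C6, C2, the nitrogen, C9, C7 and back to C6. C6 and C2 share the ring's double bond, and each of them carries a methyl group. C2 is also bonded to the nitrogen, which bears a hydrogen and links on to C9. C9 carries a methyl group and a hydrogen and is a stereocentre as drawn. C7 is the ketone carbon, bonded to C9 and to C6. In the step, C2-C6 drops to a single bond and C7-C6 rises to a double bond. At the saddle point the reacting atoms C9, C2, C6 and C7 form a ring of four atoms. New in the product is a three-membered aziridine ring made of C2, the nitrogen and C9. C2 now bears four single bonds and is a stereocentre as drawn, and C6 and C7 now form a ketene attached to that ring at C2.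

The two barriers told here count from the minimum at the reactant end of the path; in this class one molecule passes through the saddle point; all at B3LYP-D3(BJ)/def2-SVP in the gas phase, the geometries and harmonic frequencies too. Zero-point energy is what a molecule's vibrations keep at absolute zero; a barrier takes in its change from starting point to saddle point. With zero-point energy the barrier of this step reads 83.5 kcal/mol, in electronic energy 87.2 kcal/mol: they differ by the correction, -3.7 kcal/mol. Among 812 steps of this class the correction runs from -3.5 kcal/mol to -1.4 kcal/mol in four cases of five, with -2.6 kcal/mol as its median; the step told here lies under that range. On a further step of the class take 2.6 kcal/mol off the electronic barrier and keep a margin of 1.2 kcal/mol: that held in at least four of five counted steps. On this step the rule predicts 84.6 kcal/mol, the calculation finds 83.5 kcal/mol, 1.1 kcal/mol away, inside the margin; the margin is the greater distance from the median to an end of the range, so a step past the end nearer the median may still fall inside it.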